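`CC(C)(C)OC[C:7]#[CH:5].C[S:4][OH:8]>>CC(C)(C)OC/[CH:7]=[CH:5]/[S@:4](C)=[O:8]`

`CCOC(=O)C[C:7]#[CH:5].C[S:4][OH:8]>>CCOC(=O)C/[CH:7]=[CH:5]/[S@:4](C)=[O:8]`

The pair shown is made of two reactions of a single class: from left to right as drawn, a syn addition of a sulfenic acid to an alkyne over five centres, giving the vinyl sulfoxide each time.

The tert-butoxy member and the ethoxycarbonyl member share one partner on the left-hand side: the sulfenic acid, with a methyl group and O8 on S4, and H8 on O8. The other partner on the left is an alkyne, whose end carbon C5 carries a hydrogen and whose inner carbon C7 carries a methylene. On the right-hand side each member has a single molecule, the vinyl sulfoxide. Two bonds form and one breaks, the same ones in both reactions. C5-S4 is a new bond, which puts the sulfur on the end carbon. C7-H8 is a new bond, which puts the acid's hydrogen on the inner carbon. O8-H8 is lost, and the sulfur-oxygen bond, single on the left, is drawn double on the right. C7-C5, a triple bond on the left, is drawn double on the right. The one changed group is tert-butoxy in the tert-butoxy member and ethoxycarbonyl in the ethoxycarbonyl member. It hangs on the methylene and so stands further off, with that one carbon between it and C7, on both sides of each reaction. The methylene holds it through the ether oxygen in the tert-butoxy member and through the carbonyl carbon in the ethoxycarbonyl member.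

What is compared throughout is the electronic reaction energy in the gas phase; the four numbers rest on the structures optimised at B3LYP-D3(BJ)/def2-SVP; for both members the reaction energy is taken between the separate, relaxed molecules of the two sides, right-hand side less left-hand side; lower means more negative or less positive, and a lower member is named only where the two differ by more than 1.0 kcal/mol.

The reaction energies at B3LYP/def2-SVP are -24.1 kcal/mol (the tert-butoxy member) and -21.3 kcal/mol (the ethoxycarbonyl member); the tert-butoxy member's reaction energy is the lower of the two, by 2.8 kcal/mol.

For the reaction energy at B3LYP-D3(BJ)/def2-SVP the calculation returns -29.0 kcal/mol for the tert-butoxy member and -26.9 kcal/mol for the ethoxycarbonyl member: the tert-butoxy member is lower in reaction energy by 2.1 kcal/mol.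

Subtracting the tert-butoxy member's reaction energy from the ethoxycarbonyl member's gives the energy of a formal exchange: the ethoxycarbonyl member's reaction forwards, the tert-butoxy member's backwards.

As the level changes, the tert-butoxy member's reaction energy shifts by -4.9 kcal/mol, the ethoxycarbonyl member's by -5.6 kcal/mol; the difference reads +2.8 kcal/mol at B3LYP/def2-SVP and +2.1 kcal/mol at B3LYP-D3(BJ)/def2-SVP and so changes by 0.7 kcal/mol.

Within the class (217 counted pairs from 172 reactions), the median shift of a reaction energy is 6.9 kcal/mol in size, the median change of a difference 0.4 kcal/mol; eight in ten differences change by 0.9 kcal/mol or less; 141 pairs can be ranked at B3LYP/def2-SVP, and at B3LYP-D3(BJ)/def2-SVP the ranking is unchanged in 129, reversed in none and lost, as too close, in 12; this pair was itself counted.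

For one more pair from the class, the difference at B3LYP/def2-SVP serves as the estimate at B3LYP-D3(BJ)/def2-SVP, to within 0.9 kcal/mol eight times out of ten; the ranking is kept in 129 of 141 ranked pairs; one reaction energy alone shifts by 6.9 kcal/mol in the median, at least double the 0.4 kcal/mol of a difference; the accuracy of either level is not what these counts test.

For this pair the rule is off by 0.7 kcal/mol, a miss within the 0.9 kcal/mol that covers eight pairs in ten; the ranking is the same both times: the tert-butoxy member lies lower at B3LYP/def2-SVP and at B3LYP-D3(BJ)/def2-SVP.

How often such an estimate holds was counted on some computed cases of the class; for further cases it may hold less often.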